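`Fc1ccc([N:3]=[N+:2]=[N-:9])cc1.O=C1NC(=O)[CH:4]=[CH:8]1`

Start with what is drawn. The azide chain runs N3, N2, N9; the fluorophenyl ring is bonded to N3, and N9 is the bare end of the chain. The other partner is a five-membered imide ring whose C4 and C8 share a double bond, and each of these two carbons is bonded to a carbonyl carbon and one hydrogen. As drawn: `Fc1ccc([N:3]=[N+:2]=[N-:9])cc1.O=C1NC(=O)[CH:4]=[CH:8]1>>O=C1NC(=O)[C@H:4]2[N:9]=[N:2][N:3](c3ccc(F)cc3)[C@@H:8]12`. As drawn, from left to right, this step is a 1,3-dipolar cycloaddition of an azide to an alkene. Reading the product side, N3-C8 forms and N9-C4 forms, so a new ring of N3, N2, N9, C4 and C8 closes onto the imide ring. C4-C8 drops to a single bond, and so does N3-N2.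

From these structures the forecaster reasoned that the two carbonyl groups make C4-C8 a good acceptor toward the azide. It reasoned that the fluorine would hardly shift the azide's donor ability. The forecaster expected the bend at N2 to cost energy and to be the main origin of the barrier. For the reaction energy the forecaster argued that two new sigma bonds replace one carbon-carbon pi bond and part of the azide's cumulated bonding. The step should be clearly exothermic. The forecaster thought that energies without thermal corrections would overstate the binding slightly.

The question for these notes: what number does "the barrier" of this one saddle point stand for? Before any figure, the convention: unless the sentence names something else, read every energy as electronic energy at ωB97M-V/def2-TZVP on geometries from B3LYP-D3(BJ)/def2-SVP in the gas phase and every barrier as measured from the separated molecules. The calculation finds a barrier that comes to 15.6 kcal/mol in electronic energy above the separated molecules at ωB97M-V/def2-TZVP//B3LYP-D3(BJ)/def2-SVP in the gas phase. The blind forecast of 17.0 kcal/mol for the barrier in electronic energy above the separated molecules at ωB97M-V/def2-TZVP//B3LYP-D3(BJ)/def2-SVP in the gas phase was 1.4 kcal/mol too high, which counts as a hit.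

Same saddle point, other kinds of energy now. The first rung of the ladder is a barrier that comes to 16.4 kcal/mol in electronic energy with zero-point energy above the separated molecules at ωB97M-V/def2-TZVP//B3LYP-D3(BJ)/def2-SVP in the gas phase. The second rung is a barrier that comes to 16.0 kcal/mol in enthalpy above the separated molecules at ωB97M-V/def2-TZVP//B3LYP-D3(BJ)/def2-SVP in the gas phase. The third rung is a barrier that comes to 28.7 kcal/mol in free energy (harmonic, 1 atm) above the separated molecules at ωB97M-V/def2-TZVP//B3LYP-D3(BJ)/def2-SVP in the gas phase. Its counterpart for the other standard state is a barrier that comes to 26.8 kcal/mol in free energy (harmonic, 1 M) above the separated molecules at ωB97M-V/def2-TZVP//B3LYP-D3(BJ)/def2-SVP in the gas phase. The low-mode treatment after Grimme gives each vibration an entropy between that of a harmonic oscillator and that of a free rotor, closer to the rotor the softer the vibration, while zero-point energy and enthalpy stay harmonic. That treatment yields a barrier that comes to 29.9 kcal/mol in free energy (low modes after Grimme, 1 atm) above the separated molecules at ωB97M-V/def2-TZVP//B3LYP-D3(BJ)/def2-SVP in the gas phase. Its counterpart is a barrier that comes to 28.0 kcal/mol in free energy (low modes after Grimme, 1 M) above the separated molecules at ωB97M-V/def2-TZVP//B3LYP-D3(BJ)/def2-SVP in the gas phase.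

Now the level of theory, on unchanged geometries. Keeping the structures of the saddle point and of the minima on both sides as B3LYP-D3(BJ)/def2-SVP gave them, the barrier in electronic energy above the separated molecules in the gas phase is 9.6 kcal/mol at B3LYP-D3(BJ)/def2-SVP, 13.8 kcal/mol at B3LYP-D3(BJ)/def2-TZVP, 15.2 kcal/mol at ωB97X-D/6-311+G(d,p), 13.7 kcal/mol at ωB97X-D/def2-SVP and 15.6 kcal/mol at ωB97M-V/def2-TZVP. As for the shifts, in electronic energy in the gas phase, the change from B3LYP-D3(BJ)/def2-SVP to B3LYP-D3(BJ)/def2-TZVP//B3LYP-D3(BJ)/def2-SVP raises the barrier, counted from the separated molecules, by 4.2 kcal/mol. Next, in electronic energy in the gas phase, the change from B3LYP-D3(BJ)/def2-SVP to ωB97X-D/def2-SVP//B3LYP-D3(BJ)/def2-SVP raises the barrier, counted from the separated molecules, by 4.1 kcal/mol. And in electronic energy in the gas phase, the change from B3LYP-D3(BJ)/def2-SVP to ωB97X-D/6-311+G(d,p)//B3LYP-D3(BJ)/def2-SVP raises the barrier, counted from the separated molecules, by 5.6 kcal/mol.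

Last, where the step leads. The path ends with a -18.1 kcal/mol reaction energy in electronic energy between the minima at the two ends of the path at B3LYP-D3(BJ)/def2-SVP in the gas phase. The same path carries a -21.7 kcal/mol reaction energy in electronic energy between the minima at the two ends of the path at ωB97M-V/def2-TZVP//B3LYP-D3(BJ)/def2-SVP in the gas phase. The step comes with a -28.6 kcal/mol reaction energy in electronic energy between the separate, relaxed molecules of the two sides at ωB97M-V/def2-TZVP//B3LYP-D3(BJ)/def2-SVP in the gas phase. The blind forecast of -30.0 kcal/mol for the reaction energy in electronic energy between the separate, relaxed molecules of the two sides at ωB97M-V/def2-TZVP//B3LYP-D3(BJ)/def2-SVP in the gas phase was 1.4 kcal/mol too low, which counts as a hit.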